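Which bonds have to be made and broken in `N#CC[N:1]=[N+:2]=[N-:9].C[C:3]#[C:7]Cc1ccccc1>>C[c:3]1[n:1](CC#N)[n:2][n:9][c:7]1Cc1ccccc1`? Two bonds form, N1-C3 and N9-C7, and no bond breaks. N1 is the azide nitrogen that carries the cyanomethyl group, and N9 is the terminal nitrogen of the same azide. C3 is the alkyne carbon bearing the methyl group, and C7 the alkyne carbon bearing the benzyl group. N2 stands between N1 and N9 and carries no substituent in the product. C3-C7 is a triple bond on the left and a ring bond on the right. The two new bonds close a ring of N1, N2, N9, C7 and C3. The cyano group, the methyl group and the benzyl group stay as drawn.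

The step drawn here, read from left to right, is a 1,3-dipolar cycloaddition of an azide to an alkyne.

What does it cost to reach the saddle point of this step? One saddle point can carry several correct numbers. The setting comes first. The setting, unless another is named: electronic energy, ωB97M-V/def2-TZVP//B3LYP-D3(BJ)/def2-SVP, the gas phase, with a barrier measured from the separated molecules. The climb to the saddle point comes out as a 19.3 kcal/mol barrier at ωB97M-V/def2-TZVP//B3LYP-D3(BJ)/def2-SVP in the gas phase, in electronic energy, above the separated molecules.

What becomes of that number when the structures stay fixed and only the level of the energy changes? One set of structures, the saddle point and the minima on both sides as optimised at B3LYP-D3(BJ)/def2-SVP, gives a barrier in electronic energy above the separated molecules in the gas phase of 13.5 kcal/mol at B3LYP-D3(BJ)/def2-SVP, 12.1 kcal/mol at B3LYP-D3(BJ)/6-31G(d), 16.8 kcal/mol at B3LYP-D3(BJ)/def2-TZVP, 17.8 kcal/mol at ωB97X-D/def2-SVP and 19.3 kcal/mol at ωB97M-V/def2-TZVP.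

How far does each of these levels stand from the one that optimised the geometries? The calculation offers three such shifts. For the first of them, in electronic energy in the gas phase, the change from B3LYP-D3(BJ)/def2-SVP to B3LYP-D3(BJ)/6-31G(d)//B3LYP-D3(BJ)/def2-SVP lowers the barrier, counted from the separated molecules, by 1.4 kcal/mol. For the second, in electronic energy in the gas phase, the change from B3LYP-D3(BJ)/def2-SVP to B3LYP-D3(BJ)/def2-TZVP//B3LYP-D3(BJ)/def2-SVP raises the barrier, counted from the separated molecules, by 3.3 kcal/mol. For the third, in electronic energy in the gas phase, the change from B3LYP-D3(BJ)/def2-SVP to ωB97X-D/def2-SVP//B3LYP-D3(BJ)/def2-SVP raises the barrier, counted from the separated molecules, by 4.3 kcal/mol.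

Where does the step lead, once N1-C3 and N9-C7 stand in the ring? The product `Cc1c(Cc2ccccc2)nnn1CC#N` holds a five-membered ring. The calculation finds a -69.7 kcal/mol reaction energy at B3LYP-D3(BJ)/def2-SVP in the gas phase, in electronic energy, between the minima at the two ends of the path. The same two minima show a -71.2 kcal/mol reaction energy at ωB97M-V/def2-TZVP//B3LYP-D3(BJ)/def2-SVP in the gas phase, in electronic energy, between the minima at the two ends of the path.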